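Start with only what the drawing guarantees. In `[F:6][C:2][F:5]` the carbon C2 carries the two fluorine atoms F5 and F6 and nothing else. In the alkyne partner `COc1ccc(C(C)(C)[C:8]#[CH:3])cc1` the terminal carbon C3 bears one hydrogen, and its neighbour C8 bears a quaternary carbon with two methyl groups and an aryl ring. The step `[F:6][C:2][F:5].COc1ccc(C(C)(C)[C:8]#[CH:3])cc1>>COc1ccc(C(C)(C)[C:8]2=[CH:3][C@:2]2([F:6])[F:5])cc1` has the same core in all six members. C2-C3 forms and C2-C8 forms. C3-C8 is drawn triple in the alkyne and double in the product. The product `COc1ccc(C(C)(C)C2=CC2(F)F)cc1` holds a three-membered ring with one double bond in it and two fluorine atoms on its saturated corner.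

What differs from member to member? Only the aryl ring. Every member has the same groups directly on C2, C3 and C8, and the varied ring stands one atom away from C8, on the quaternary carbon. Three members carry one group on the ring carbon opposite the point of attachment: the 4-methoxyphenyl, 4-(trifluoromethyl)phenyl and 4-chlorophenyl members. The 3-nitrophenyl member has one ring carbon between its nitro group and the point of attachment. The 2-methoxyphenyl member has its methoxy group on the ring carbon beside the point of attachment, and the pentafluorophenyl member has fluorine on all five free ring carbons.

So the open questions are these. Does a group this remote from the reacting carbons change the climb at all? Does the place of the methoxy group count? Any answer needs its terms first: what follows is electronic energy at ωB97M-V/def2-TZVP on geometries from B3LYP-D3(BJ)/def2-SVP in the gas phase wherever nothing else is named, with each barrier counted from the separated molecules.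

How high is the climb with a methoxy group opposite the point of attachment, set beside a trifluoromethyl group in that place? The barrier in electronic energy above the separated molecules at ωB97M-V/def2-TZVP//B3LYP-D3(BJ)/def2-SVP in the gas phase for the 4-methoxyphenyl member, 12.3 kcal/mol, and that for the 4-(trifluoromethyl)phenyl member, 11.4 kcal/mol, are about the same. And what of the nitro group, set beside the methoxy group next to the point of attachment? The barrier in electronic energy above the separated molecules at ωB97M-V/def2-TZVP//B3LYP-D3(BJ)/def2-SVP in the gas phase for the 3-nitrophenyl member, 10.9 kcal/mol, and that for the 2-methoxyphenyl member, 10.8 kcal/mol, are about the same. Two members remain, and for that pair the barrier in electronic energy above the separated molecules at ωB97M-V/def2-TZVP//B3LYP-D3(BJ)/def2-SVP in the gas phase for the 4-chlorophenyl member, 12.2 kcal/mol, is higher than that for the pentafluorophenyl member, 10.2 kcal/mol. A sceptic also wants the width of the whole set, and the calculation reports a range of 2.1 kcal/mol between the lowest and the highest value of the barrier in electronic energy above the separated molecules at ωB97M-V/def2-TZVP//B3LYP-D3(BJ)/def2-SVP in the gas phase in the series.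

Does the reaction energy change along with the barrier? Each member has to be seen before anyone can say. In rising order of the reaction energy in electronic energy between the separate, relaxed molecules of the two sides at ωB97M-V/def2-TZVP//B3LYP-D3(BJ)/def2-SVP in the gas phase: the 2-methoxyphenyl member, -52.7 kcal/mol; the pentafluorophenyl member, -51.5 kcal/mol, and the 4-methoxyphenyl member, -51.2 kcal/mol, and the 3-nitrophenyl member, -51.0 kcal/mol, and the 4-chlorophenyl member, -50.8 kcal/mol, and the 4-(trifluoromethyl)phenyl member, -50.7 kcal/mol, about the same. Set against the barriers, across the series the barrier in electronic energy above the separated molecules at ωB97M-V/def2-TZVP//B3LYP-D3(BJ)/def2-SVP in the gas phase shows no usable straight-line relation with the reaction energy in electronic energy between the separate, relaxed molecules of the two sides at ωB97M-V/def2-TZVP//B3LYP-D3(BJ)/def2-SVP in the gas phase.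

That leaves the transition state itself, and one convention comes first: by bond order is meant the Wiberg bond order in the IAO basis, by charge the IAO charge, at B3LYP-D3(BJ)/def2-SVP. How far have the changes come at that point? The transition state is early in all six members. What charge does the carbene carbon carry there, and does the place of the methoxy group touch it? The calculation places C2 with a charge of 0.32 e at the transition state of the 4-methoxyphenyl member, beside C2 with a charge of 0.33 e at the transition state of the 2-methoxyphenyl member.

Then the two new contacts, member by member. The members with one group opposite the point of attachment have C2-C3 at 2.48 Å and C2-C8 at 1.96 Å at the transition state of the 4-methoxyphenyl member, C2-C3 at 2.49 Å and C2-C8 at 1.96 Å at the transition state of the 4-chlorophenyl member and C2-C3 at 2.53 Å and C2-C8 at 1.95 Å at the transition state of the 4-(trifluoromethyl)phenyl member. The optimised structures of the other three have C2-C3 at 2.53 Å and C2-C8 at 1.96 Å at the transition state of the 3-nitrophenyl member, C2-C3 at 2.53 Å and C2-C8 at 1.95 Å at the transition state of the pentafluorophenyl member and C2-C3 at 2.52 Å and C2-C8 at 1.97 Å at the transition state of the 2-methoxyphenyl member.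

Does one of these distances go along with the barrier?

Among the six members, in every pair that differs in both, the lower barrier in electronic energy above the separated molecules at ωB97M-V/def2-TZVP//B3LYP-D3(BJ)/def2-SVP in the gas phase goes with the longer C2-C3 distance at the transition state; in two further pairs the barrier differs though that distance does not.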